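A: The forecaster saw the structures, the list of changing bonds, and the level and medium. It saw no number from the calculation. The reactant is `O=C1[CH2:3][O:6][C@H]2C[C@@H:7]12`, a five-membered ring with a ketone and a ring oxygen, fused to a cyclopropane.

B: Which atoms react?

A: C3 is the methylene carbon between the carbonyl carbon and O6. C7 is the ring-fusion carbon on the other side of the carbonyl carbon. C3-H3 breaks, C7-H7 breaks, and H3-H7 forms. The products are `[H][H]` and `[O-]C1=[C:7]2C[C@@H]2[O+:6]=[CH:3]1`, drawn with a negative oxygen and a positive O6.

B: C3 and C7 share no bond, so no plain double bond can appear between them. How did the forecaster go on from there?

A: The forecaster reasoned that the electrons left behind would reorganise through the carbonyl group into a charge-separated product. It reasoned that two strong bonds from carbon to hydrogen would have to be largely broken before the new bond between the hydrogens paid anything back. The forecaster held that a charge-separated species without a medium around it should lie high above the reactant. From that it expected a very costly step.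

B: And the position of the saddle point?

A: The forecaster argued that a step so strongly endothermic should place its transition state close to the product. Both breaking bonds were expected to be long there. The forecaster thought that C7-H7 would break toward the better stabilised enolate side, so it guessed that bond to be the longer of the two.

B: Now the geometry. What does the calculation give at the saddle point?

A: The reacting atoms form a ring of five. The calculation gives lengths of 0.93 Å for H3-H7 and 1.65 Å for C3-H3 and 1.69 Å for C7-H7 at the transition state. For reference it gives C3-H3 at 1.10 Å at the reactant end of the path and C7-H7 at 1.09 Å.

B: How do the two breaking bonds compare?

A: On the lengths, C7-H7 at the transition state, 1.69 Å, is longer than C3-H3, 1.65 Å.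

B: How far along are the bonds in electronic terms?

A: A word on definitions: the bond orders are of Wiberg's kind, in the IAO basis and the charges are IAO charges, at B3LYP-D3(BJ)/def2-SVP. By that count, the three forming and breaking bonds have made 64% of their change in bond order on average at the transition state. The calculation also finds that along the path the bonds change in one stage.

B: Does O6 take part?

A: The calculation gives a C3-O6 bond order of 1.35 at the transition state. The charges it gives are 0.15 e on C3 and -0.35 e on C7.

B: Then the energies. What is the convention?

A: Here energies are given in electronic energy at ωB97M-V/def2-TZVP//B3LYP-D3(BJ)/def2-SVP in the gas phase, unless something else is named, and a barrier is counted from the minimum at the reactant end of the path. The calculation gives a reaction energy of 97.7 kcal/mol in electronic energy between the minima at the two ends of the path at ωB97M-V/def2-TZVP//B3LYP-D3(BJ)/def2-SVP in the gas phase.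

B: And the climb?

A: The calculation gives a barrier of 134.7 kcal/mol in electronic energy above the minimum at the reactant end of the path at ωB97M-V/def2-TZVP//B3LYP-D3(BJ)/def2-SVP in the gas phase.

B: Take the guesses one by one, then. The height?

A: On the height, the blind forecast of 95.0 kcal/mol for the barrier in electronic energy above the minimum at the reactant end of the path at ωB97M-V/def2-TZVP//B3LYP-D3(BJ)/def2-SVP in the gas phase came out 39.7 kcal/mol too low.

B: The place of the saddle point on the path?

A: There the blind forecast that the transition state would be late holds: the transition state is late.

B: The bond at the methylene carbon?

A: For that one, the blind forecast of 1.50 Å for C3-H3 at the transition state came out 0.15 Å too short, which counts as a hit.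

B: And the bond at the ring-fusion carbon?

A: For that one, the forecast of 1.60 Å for C7-H7 came out 0.09 Å too short, which counts as a hit.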